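The 2-furyl member: `C[C:1](=[O:5])[CH:2]=[C:10]=[O:8].c1coc([C:9]#[CH:6])c1>>C[c:1]1[o:5][cH:6][c:9](-c2ccco2)[c:10](=[O:8])[cH:2]1`. The 4-bromophenyl member: `C[C:1](=[O:5])[CH:2]=[C:10]=[O:8].Brc1ccc([C:9]#[CH:6])cc1>>C[c:1]1[o:5][cH:6][c:9](-c2ccc(Br)cc2)[c:10](=[O:8])[cH:2]1`.

The two reactions shown share their class: either one, taken from left to right as drawn, is a [4+2] cycloaddition of an alpha-oxoketene with an alkyne to a 4H-pyran-4-one.

A single group separates the two reactions: the group on C9 is a 2-furyl ring in the 2-furyl member and a 4-bromophenyl ring in the 4-bromophenyl member. The left-hand side of each reaction holds two molecules. One is common to both, `C[C:1](=[O:5])[CH:2]=[C:10]=[O:8]`: C1 carries a methyl group and O5 and is bonded to C2, and C2 is bonded to C10, which carries O8. The other is a terminal alkyne, `c1coc([C:9]#[CH:6])c1` in the 2-furyl member and `Brc1ccc([C:9]#[CH:6])cc1` in the 4-bromophenyl member, with a hydrogen on C6. The right-hand side holds one molecule, `C[c:1]1[cH:2][c:10](=[O:8])[c:9](-c2ccco2)[cH:6][o:5]1` in the 2-furyl member and `C[c:1]1[cH:2][c:10](=[O:8])[c:9](-c2ccc(Br)cc2)[cH:6][o:5]1` in the 4-bromophenyl member, built on a six-membered ring. That ring runs through O5, C6, C9, C10, C2 and C1. Two bonds are new on the right-hand side: O5-C6 forms and C10-C9 forms. No pair of atoms bonded on the left-hand side is parted on the right-hand side. O5-C1 drops to a single bond, C2-C10 drops to a single bond, and C1-C2 rises to a double bond. C6-C9 is triple on the left-hand side and double on the right-hand side. The changed group sits directly on C9, an atom whose bonds change, on both sides. In the 2-furyl member, the ring carbon attached to C9 is next to the furan oxygen; in the 4-bromophenyl member, the bromine sits further off, para to the ring carbon attached to C9.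

The four numbers rest on the structures optimised at B3LYP-D3(BJ)/def2-SVP; one definition serves both members: right-hand side less left-hand side, taken between the separate, relaxed molecules of the two sides; which member has the lower, that is the more negative, reaction energy is said only for differences above 1.0 kcal/mol; what is compared throughout is the electronic reaction energy in the gas phase. For the reaction energy at B3LYP-D3(BJ)/def2-SVP the calculation returns -66.8 kcal/mol for the 2-furyl member and -62.3 kcal/mol for the 4-bromophenyl member; the 2-furyl member's reaction energy is the lower of the two, by 4.5 kcal/mol. Taken at ωB97M-V/def2-TZVP, the reaction energy is -59.4 kcal/mol in the 2-furyl member's case and -55.6 kcal/mol in the 4-bromophenyl member's; the two differ by 3.8 kcal/mol, with the 2-furyl member the lower. On paper, the 4-bromophenyl member's reaction forwards and the 2-furyl member's backwards add up to an exchange, whose energy is the 4-bromophenyl member's reaction energy less the 2-furyl member's. On going from B3LYP-D3(BJ)/def2-SVP to ωB97M-V/def2-TZVP the reaction energy of the 2-furyl member shifts by +7.4 kcal/mol, the one of the 4-bromophenyl member by +6.7 kcal/mol; with its sign, the difference is +4.5 kcal/mol before and +3.8 kcal/mol after the change, 0.7 kcal/mol apart. In this class, where 333 pairs of 229 reactions are counted, a reaction energy shifts by 6.0 kcal/mol in the median, a difference by 0.6 kcal/mol (sizes only); eight in ten differences change by 1.4 kcal/mol at most; 217 pairs can be ranked at B3LYP-D3(BJ)/def2-SVP, and at ωB97M-V/def2-TZVP the ranking is unchanged in 194, reversed in none and lost, as too close, in 23; that count includes this pair. Given a further pair from this class, the difference at B3LYP-D3(BJ)/def2-SVP serves as the estimate at ωB97M-V/def2-TZVP, to within 1.4 kcal/mol eight times out of ten; in 194 of the 217 ranked pairs the lower member stays the same; single reaction energies are shifted at least twice as much, 6.0 kcal/mol against 0.6 kcal/mol in the median; the accuracy of either level is not what these counts test. Carried over unchanged, this pair's difference would be off by 0.7 kcal/mol, within the 1.4 kcal/mol allowed; at B3LYP-D3(BJ)/def2-SVP as at ωB97M-V/def2-TZVP, the lower reaction energy belongs to the 2-furyl member.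

How often such an estimate holds was counted on some computed cases of the class; for further cases it may hold less often.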